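`CO[C:7]1=[C:8](Br)[C@@H:9]2CC[C@H:2]1[C:3]2=[O:4]>>CO[C:7]1=[CH:2]CC[CH:9]=[C:8]1Br.[C-:3]#[O+:4]`

`CO[C:7]1=[C:8](C=O)[C@H:9]2CC[C@@H:2]1[C:3]2=[O:4]>>CO[C:7]1=[CH:2]CC[CH:9]=[C:8]1C=O.[C-:3]#[O+:4]`

The two reactions shown share their class: either one, taken from left to right as drawn, is a cheletropic loss of carbon monoxide from a cyclic ketone to a diene.

One group separates the two reactions: the bromo member has a bromine atom on C8, and the formyl member has a formyl group on that same carbon. Each left-hand side is one molecule, a bicyclic ketone in which the carbonyl carbon C3 bridges C2 and C9. Each right-hand side holds two molecules: carbon monoxide, made up of C3 and O4, and a six-membered ring that carries the group on C8. The bond changes as drawn are the same for both members. C9-C3 breaks and C2-C3 breaks, so C3 and O4 stand apart from the ring on the right. C3-O4 is a double bond on the left and a triple bond on the right. C7-C2 is a single bond on the left and a double bond on the right, and so is C9-C8. C8-C7 is a double bond on the left and a single bond on the right. The changed group sits directly on C8, an atom of both C8-C7 and C9-C8. On the left it stands next to C9, two bonds from C3, and C2 is further off, joined through C7. On the right it sits on an inner carbon of the diene, next to the end carbon C9.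

A reaction energy is, for both members, the difference between the separate, relaxed molecules of the two sides, left-hand side subtracted from right-hand side; lower means more negative or less positive, and a lower member is named only where the two differ by more than 1.0 kcal/mol; the reaction energies compared are electronic ones, from the single level B3LYP-D3(BJ)/def2-SVP; in the solvent model no structure is relaxed again: reactants and products stand as optimised in the gas phase. In the gas phase the bromo member shows a reaction energy of 10.0 kcal/mol, the formyl member one of 12.8 kcal/mol; the bromo member's reaction energy is the lower of the two, by 2.8 kcal/mol. The bromo member's reaction energy in a conductor-like polarizable continuum model of acetonitrile amounts to 10.7 kcal/mol, the formyl member's to 13.9 kcal/mol: the bromo member is lower in reaction energy by 3.2 kcal/mol. Run the formyl member's reaction forwards and the bromo member's backwards, on paper: the energy of that exchange is the formyl member's reaction energy less the bromo member's. On going from the gas phase to the conductor-like model of acetonitrile the reaction energy of the bromo member shifts by +0.7 kcal/mol, the one of the formyl member by +1.1 kcal/mol; the difference between the two changes by 0.4 kcal/mol, from +2.8 kcal/mol to +3.2 kcal/mol. For 320 counted pairs from 264 reactions of the class, this change of medium shifts a reaction energy by 2.3 kcal/mol and the difference within a pair by 0.4 kcal/mol, median sizes; in eight pairs out of ten the difference changes by at most 0.9 kcal/mol; 192 pairs can be ranked in the gas phase, and in the conductor-like model of acetonitrile the ranking is unchanged in 175, reversed in none and lost, as too close, in 17; this pair is one of the pairs counted for the class. Given a further pair from this class, take the difference in the conductor-like model of acetonitrile to be its value in the gas phase: within 0.9 kcal/mol of that value eight times out of ten; of the 192 ranked pairs the ranking survives in 175; a difference changes by 0.4 kcal/mol in the median, a reaction energy on its own shifts by 2.3 kcal/mol: at least twice as much; whether the continuum model is right in itself, these counts do not say. In this pair the difference changes by 0.4 kcal/mol, within the rule's 0.9 kcal/mol; in the gas phase as in the conductor-like model of acetonitrile, the lower reaction energy belongs to the bromo member.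

How often such an estimate holds was counted on some computed cases of the class; for further cases it may hold less often.

With the geometries unchanged, a better level, ωB97M-V/def2-TZVP, gives gas-phase reaction energies of +6.0 kcal/mol for the bromo member and +7.5 kcal/mol for the formyl member.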